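Which bonds have to be made and broken in `C/[N:1]=[C:7](C(F)(F)F)/[CH:6]=[CH:4]\[O:9][Si:8](C)(C)C>>C[N:1](/[C:7](C(F)(F)F)=[CH:6]\[CH:4]=[O:9])[Si:8](C)(C)C`?

N1-Si8 has to be made, and O9-Si8 has to be broken. As drawn, from left to right, this step is a 1,5-shift of a silyl group from oxygen to nitrogen.

Take the left side, `C/[N:1]=[C:7](/[CH:6]=[CH:4]\[O:9][Si:8](C)(C)C)C(F)(F)F`: one open chain that runs from the imine nitrogen N1 through C7, C6 and C4 to the oxygen O9. Its double bonds lie between N1 and C7 and between C6 and C4, which makes it an imine and a silyl enol ether in one molecule. O9 carries the trimethylsilyl group, whose silicon is Si8, with its three methyl groups. N1 carries a methyl group, and the trifluoromethyl group stands on C7.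

The right side, `C[N:1](/[C:7](=[CH:6]\[CH:4]=[O:9])C(F)(F)F)[Si:8](C)(C)C`, is again one open chain. Here Si8 stands on N1, the nitrogen of an enamine, and O9 has no bond to silicon: it is the oxygen of an aldehyde at C4. N1-C7 drops to a single bond, and C7-C6 rises to a double bond. C6-C4 drops to a single bond, and C4-O9 rises to a double bond. Neither side carries a formal charge.

The level is B3LYP-D3(BJ)/def2-SVP in the gas phase, for geometries and harmonic frequencies too; each reaction energy is the difference between the reactant and the product, each at its lowest located minimum: what the product side has, less what the reactant side has; in this class one molecule becomes another; each species counts as an ideal gas at 1 atm, 298.15 K. In electronic energy the reaction energy is 0.3 kcal/mol, in free energy 2.1 kcal/mol: this step's correction comes to +1.8 kcal/mol. +1.5 kcal/mol is the entropy term by itself: with the count of molecules unchanged, translation carries over and rotation nearly so; the remaining +0.3 kcal/mol of the correction comes from zero-point energy and thermal enthalpy. Across all classes, over 14,077 computed steps in which one molecule becomes another (none larger than 26 non-hydrogen atoms), the correction has a median of 0.0 kcal/mol, and four in five lie between -1.7 kcal/mol and +2.8 kcal/mol; without a class to go by, the estimate is the electronic reaction energy itself, give or take 2.8 kcal/mol. Set apart as this class, 66 counted steps show a median correction of +1.4 kcal/mol, with +0.3 kcal/mol to +2.5 kcal/mol for four in five; this step lies inside that range. The reaction energy in free energy of a further step of this class is estimated by its electronic reaction energy plus 1.4 kcal/mol, the margin being 1.1 kcal/mol, that range's farthest reach from its median; neither margin says how accurate a reaction energy is at this level: each measures the spread of the correction. This step by the coarser rule: 0.3 kcal/mol unchanged, against 2.1 kcal/mol from the calculation, a gap of 1.8 kcal/mol, inside that rule's margin of 2.8 kcal/mol. By the class's median, 0.3 kcal/mol plus 1.4 kcal/mol, the estimate for this step is 1.7 kcal/mol: a gap of 0.4 kcal/mol to the computed 2.1 kcal/mol, inside the class's margin of 1.1 kcal/mol; of the two the class's rule lands nearer.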